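`COC(=O)[c:6]1c(=O)o[cH:8][cH:4][cH:2]1.CNC(=O)[CH:3]=[CH2:5]`

The ester group sits on C6, and C6 also stands next to the ring carbonyl. C8 carries the ring oxygen. In the other molecule, C3 bears the amide group and C5 is a bare methylene end. The reaction as drawn is `COC(=O)[c:6]1c(=O)o[cH:8][cH:4][cH:2]1.CNC(=O)[CH:3]=[CH2:5]>>CNC(=O)[C@@H:3]1[C@@H:8]2OC(=O)[C@@:6](C(=O)OC)([CH:2]=[CH:4]2)[CH2:5]1`. As drawn, from left to right, this step is a Diels-Alder reaction of a 2-pyrone with an alkene. Two bonds form, C6-C5 and C8-C3, and nothing breaks. In the drawn product, C5-C3 drops to a single bond and C2-C4 rises to a double bond.

What would one forecast from these structures alone? The forecaster reasoned that a step in which nothing breaks should pass through one transition state, with no intermediate on either side. The forecaster reasoned that the two carbonyl groups on the pyrone ring and the amide carbonyl would deplete both molecules. It expected the usual stabilization to be weak on that account. It also expected the pyrone ring to surrender its delocalization on the climb. The forecaster concluded that the transition state would sit midway between the complex and the product. Which new bond should form ahead of the other? The forecaster mistook C6 for the most electrophilic terminus, which in this pyrone is C8. It argued that C5 would offer the least resistance as the unsubstituted end. It expected C6-C5 to form ahead of C8-C3.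

Now to the calculation, in which the level is B3LYP-D3(BJ)/def2-SVP in the gas phase and the energies are given in electronic energy, unless something else is named; a barrier is counted from the complex of the two partners. Throughout, bond orders are Wiberg bond orders in the IAO basis and charges are IAO charges.

How long are C6-C5 and C8-C3 at the start? 1% into the stretch of the path in which the bonds change, the electronic energy at B3LYP-D3(BJ)/def2-SVP in the gas phase stands at 10.1 kcal/mol above the complex of the two partners; C6-C5 is 2.67 Å long (bond order 0.05), C8-C3 is 2.68 Å long (0.05).

Does the path pause anywhere on the way? The blind forecast that the path would run in one stage holds: the path runs in one stage.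

Where does the transition state lie? The transition state comes at 49% of the stretch of the path in which the bonds change. The blind forecast that the transition state would be central holds: the two forming bonds have made 41% of their change in bond order at the transition state, on average: by that measure (under 40% early, over 60% late) it is central; where it lies on the way, in per cent of the stretch, is another measure.

How high is the crest? The calculation gives a 25.0 kcal/mol barrier in electronic energy above the complex of the two partners at ωB97M-V/def2-TZVP//B3LYP-D3(BJ)/def2-SVP in the gas phase. Beside it stands a 23.3 kcal/mol barrier in electronic energy above the complex of the two partners at B3LYP-D3(BJ)/def2-SVP in the gas phase. The blind forecast of 22.0 kcal/mol for the barrier in electronic energy above the complex of the two partners at B3LYP-D3(BJ)/def2-SVP in the gas phase came out 1.3 kcal/mol too low, which counts as a hit.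

And the sequence of C6-C5 and C8-C3? C6-C5 is half changed at 56% of the stretch of the path in which the bonds change, and C8-C3 is half changed at 53% of that stretch. The blind forecast that C6-C5 would change before C8-C3 along the path stays open: the calculation does not settle it.

What do C6-C5 and C8-C3 measure at the middle of the stretch? 50% into the stretch of the path in which the bonds change, the electronic energy at B3LYP-D3(BJ)/def2-SVP in the gas phase stands at 23.3 kcal/mol above the complex of the two partners; C6-C5 is 2.21 Å long (bond order 0.39), C8-C3 is 2.12 Å long (0.43).

At 50% of that stretch the path is not yet at its end: the energy there lies 38.9 kcal/mol above the minimum at the product end of the path. The step has a -15.6 kcal/mol reaction energy in electronic energy between the minima at the two ends of the path at B3LYP-D3(BJ)/def2-SVP in the gas phase. For steps of this kind the more reliable ωB97M-V/def2-TZVP puts the reaction energy about 7 kcal/mol lower than B3LYP-D3(BJ)/def2-SVP does, which would make it about -23 kcal/mol for this step.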